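Two bonds have to be made in `CCS/[CH:7]=[CH:5]/[CH:9]=[CH2:4].FC[CH:6]=[O:2]>>CCS[C@@H:7]1[CH:5]=[CH:9][CH2:4][C@@H:6](CF)[O:2]1`: C4-C6 and C7-O2. Nothing drawn breaks outright. C6-O2 drops to a single bond. C4-C9 drops to a single bond. C5-C7 drops to a single bond. C9-C5 rises to a double bond. I read the ends next. C7 and C4 are the two ends of the four-carbon chain. C7 carries the sulfur with its ethyl group. C6 is the carbonyl carbon and carries the fluoromethyl group. O2 is the carbonyl oxygen. So C7, C5, C9, C4, C6 and O2 end up in one six-membered ring. The step drawn here, read from left to right, is a hetero-Diels-Alder reaction of a diene with a heterodienophile.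

I fix the geometry now. The saddle point and the minima on both sides were optimised at B3LYP-D3(BJ)/def2-SVP. Every other level is a single point on those geometries. At the saddle point the reacting atoms form a ring of six atoms, and the shape is exo.

Three questions stay open. What does each other level do to the barrier? How high is the barrier at each level? What is the reaction energy at each level?

The setting, unless another is named: electronic energy, B3LYP-D3(BJ)/def2-SVP, the gas phase, with a barrier measured from the separated molecules.

I take the shifts one level at a time, and I keep to one sequence. With B3LYP-D3(BJ)/def2-SVP as the reference, B3LYP/6-31G(d)//B3LYP-D3(BJ)/def2-SVP gives a barrier, counted from the separated molecules, that is 7.0 kcal/mol higher, in electronic energy in the gas phase. I move to the next functional. With B3LYP-D3(BJ)/def2-SVP as the reference, M06-2X/def2-TZVP//B3LYP-D3(BJ)/def2-SVP gives a barrier, counted from the separated molecules, that is 7.3 kcal/mol higher, in electronic energy in the gas phase. Three levels remain, and they share one functional, so I go through them one basis set after another. With B3LYP-D3(BJ)/def2-SVP as the reference, ωB97X-D/def2-SVP//B3LYP-D3(BJ)/def2-SVP gives a barrier, counted from the separated molecules, that is 4.2 kcal/mol higher, in electronic energy in the gas phase. I change the basis set. With B3LYP-D3(BJ)/def2-SVP as the reference, ωB97X-D/6-311+G(d,p)//B3LYP-D3(BJ)/def2-SVP gives a barrier, counted from the separated molecules, that is 6.1 kcal/mol higher, in electronic energy in the gas phase. One more basis set. With B3LYP-D3(BJ)/def2-SVP as the reference, ωB97X-D/def2-TZVP//B3LYP-D3(BJ)/def2-SVP gives a barrier, counted from the separated molecules, that is 7.9 kcal/mol higher, in electronic energy in the gas phase.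

Now the barriers themselves, in the same sequence. I begin with the reference. The calculation finds a barrier of 11.0 kcal/mol in electronic energy above the separated molecules at B3LYP-D3(BJ)/def2-SVP in the gas phase. Next comes a barrier of 18.0 kcal/mol in electronic energy above the separated molecules at B3LYP/6-31G(d)//B3LYP-D3(BJ)/def2-SVP in the gas phase. Then I write down a barrier of 18.3 kcal/mol in electronic energy above the separated molecules at M06-2X/def2-TZVP//B3LYP-D3(BJ)/def2-SVP in the gas phase. The three remaining levels are next, and the first of them yields a barrier of 15.2 kcal/mol in electronic energy above the separated molecules at ωB97X-D/def2-SVP//B3LYP-D3(BJ)/def2-SVP in the gas phase. The second yields a barrier of 17.1 kcal/mol in electronic energy above the separated molecules at ωB97X-D/6-311+G(d,p)//B3LYP-D3(BJ)/def2-SVP in the gas phase. The third yields a barrier of 18.9 kcal/mol in electronic energy above the separated molecules at ωB97X-D/def2-TZVP//B3LYP-D3(BJ)/def2-SVP in the gas phase.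

That leaves the third question, the two sides of the step. I start again from the reference, with a -32.7 kcal/mol reaction energy in electronic energy between the separate, relaxed molecules of the two sides at B3LYP-D3(BJ)/def2-SVP in the gas phase. Next comes a -24.7 kcal/mol reaction energy in electronic energy between the separate, relaxed molecules of the two sides at B3LYP/6-31G(d)//B3LYP-D3(BJ)/def2-SVP in the gas phase. Then I note a -31.6 kcal/mol reaction energy in electronic energy between the separate, relaxed molecules of the two sides at M06-2X/def2-TZVP//B3LYP-D3(BJ)/def2-SVP in the gas phase. The same three levels close the list, opening with a -37.6 kcal/mol reaction energy in electronic energy between the separate, relaxed molecules of the two sides at ωB97X-D/def2-SVP//B3LYP-D3(BJ)/def2-SVP in the gas phase. After that I have a -31.2 kcal/mol reaction energy in electronic energy between the separate, relaxed molecules of the two sides at ωB97X-D/6-311+G(d,p)//B3LYP-D3(BJ)/def2-SVP in the gas phase. I finish with a -29.2 kcal/mol reaction energy in electronic energy between the separate, relaxed molecules of the two sides at ωB97X-D/def2-TZVP//B3LYP-D3(BJ)/def2-SVP in the gas phase.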